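`C[C:8]1=[C:7](Br)[C:5](=[O:4])[C:2](=[O:10])[O:9]1`

Take a five-membered ring with a methyl group on C8, a bromine atom on C7 and two carbonyl groups side by side on C5 and C2: `C[C:8]1=[C:7](Br)[C:5](=[O:4])[C:2](=[O:10])[O:9]1>>C[C:8]([C:7](Br)=[C:5]=[O:4])=[O:9].[C-:2]#[O+:10]`. The step drawn here, read from left to right, is a loss of carbon monoxide from a furan-2,3-dione to an alpha-oxoketene.

Walk round the ring with me. What is C8 bonded to? It carries the methyl group, the ring oxygen O9 and a double bond to C7. C7 holds the bromine atom and has a single bond to C5. C5 is a ketone carbon, with O4 doubly bonded to it, and a single bond joins it to C2. C2 has O10 doubly bonded to it and a single bond to O9, and that bond closes the ring. You can now read off the surroundings of the reacting atoms: O9 is bonded to C8 and C2, and C2 is bonded to O9 and C5.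

Which bonds break? Look at C2. Two bonds break, O9-C2 and C2-C5, and both are ring bonds, so the ring opens and C2 is cut free with O10 still on it. What happens to that pair? C2-O10 rises to a triple bond, and you have carbon monoxide as a separate molecule, drawn with a formal negative charge on C2 and a formal positive charge on O10. And the open chain? O9-C8 rises to a double bond, C7-C8 drops to a single bond, and C5-C7 rises to a double bond. C8 now bears the methyl group and a new carbonyl oxygen, and C7 bears the bromine atom and a new double bond to C5, which has O4 doubly bonded to it.

In this class one molecule passes through the saddle point; level, geometries and harmonic frequencies: B3LYP-D3(BJ)/def2-SVP; an ideal gas, 298.15 K, 1 atm; barriers count from the reactant at its lowest located minimum. The Gibbs free energy of activation is the electronic barrier plus the changes in zero-point energy and thermal enthalpy, plus the entropy term, which is minus the temperature times the change in entropy. The barrier goes from 30.3 kcal/mol in electronic energy to 26.5 kcal/mol in free energy: by -3.8 kcal/mol. One molecule keeps its translation and nearly all its rotation: the entropy term alone comes to -1.7 kcal/mol. 313 reactions of the class are counted: their median correction is -4.0 kcal/mol, and four of five run from -4.5 kcal/mol to -3.2 kcal/mol; here it lies inside that range. A margin of 0.8 kcal/mol around the electronic barrier less 4.0 kcal/mol took in at least four in five of these reactions: keep it for a further reaction. Here: 30.3 kcal/mol less 4.0 kcal/mol leaves 26.3 kcal/mol, against 26.5 kcal/mol computed: 0.2 kcal/mol apart, inside the margin.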